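`Clc1ccc([C:4](=[O:9])[CH2:1][B:3]2OCCCO2)cc1>>Clc1ccc([C:4]([O:9][B:3]2OCCCO2)=[CH2:1])cc1`

`Fc1cc(F)cc([C:4](=[O:9])[CH2:1][B:3]2OCCCO2)c1>>Fc1cc(F)cc([C:4]([O:9][B:3]2OCCCO2)=[CH2:1])c1`

As drawn, from left to right, either reaction is a 1,3-shift of boron from carbon to oxygen in an alpha-boryl ketone.

The single change between the two structures is the aryl group on C4: the 4-chlorophenyl member has a benzene ring with one chlorine atom para to the point of attachment, and the 3,5-difluorophenyl member has a benzene ring with two fluorine atoms, each meta to that point. The rest of the two drawings is identical. Each reactant is an aryl ketone in which C4 is the carbonyl carbon, double-bonded to O9 and single-bonded to the methylene carbon C1. C1 carries the boron atom B3, which belongs to a six-membered ring of boron, two oxygen atoms and three carbon atoms. In both reactions the new bond B3-O9 forms and the bond B3-C1 breaks. As drawn, C4-O9 drops to a single bond and C1-C4 rises to a double bond. The boron ring is unchanged from reactant to product. The varied aryl group is bonded directly to C4, which stands next to O9 and C1, the atoms whose bonds to boron change; C4 itself forms no bond to boron and breaks none. The halogen atoms stand further off, on the aryl ring. In each product, C1 is a methylene end double-bonded to C4, and C4 bears the aryl group and O9, which is bonded to B3.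

Two barriers that lie 1.0 kcal/mol or less apart count as too close to call; the barriers are given at B3LYP-D3(BJ)/def2-SVP, in the gas phase, all of them; each structure is optimised at B3LYP-D3(BJ)/def2-SVP, and the harmonic frequencies are computed on it at the same level; a barrier means, for both members, the height above the reactant at its lowest located minimum; zero-point-corrected means that the zero-point energy of the harmonic vibrations is added to the electronic energy.

The barriers in electronic energy are 27.2 kcal/mol for the 4-chlorophenyl member and 28.7 kcal/mol for the 3,5-difluorophenyl member: the two lie 1.5 kcal/mol apart, and the 4-chlorophenyl member has the lower barrier.

In the zero-point-corrected energy one finds a barrier of 25.5 kcal/mol for the 4-chlorophenyl member and of 27.0 kcal/mol for the 3,5-difluorophenyl member; the gap is 1.5 kcal/mol, and the lower barrier is the 4-chlorophenyl member's.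

The change from electronic energy to the zero-point-corrected energy moves the 4-chlorophenyl member's barrier by -1.7 kcal/mol and the 3,5-difluorophenyl member's by -1.7 kcal/mol: taken as the 3,5-difluorophenyl member's barrier less the 4-chlorophenyl member's, the gap is +1.5 kcal/mol before the change and after, the same to the tenth.

With 30 pairs of 35 reactions of this class counted, a gap moves by 0.3 kcal/mol in the median where a barrier moves by 0.4 kcal/mol (sizes alone), and by 0.9 kcal/mol or less in eight pairs of ten; 23 of the pairs have a gap that is called in electronic energy: in the zero-point-corrected energy the order is kept in 22 of these, turned round in none and too close to call in 1; this pair is one of those counted.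

Turning to a further pair of the class, what the gap is in electronic energy serves as the estimate in the zero-point-corrected energy, and eight of ten stay within 0.9 kcal/mol of that; a barrier by itself moves by 0.4 kcal/mol in the median, more than a gap (0.3 kcal/mol) but less than twice as far; these numbers leave aside how near the harmonic treatment comes to the truth.

The gap of this pair moves by 0.0 kcal/mol, which lies within the 0.9 kcal/mol that covers eight cases of ten; the 4-chlorophenyl member has the lower barrier in electronic energy and in the zero-point-corrected energy alike: the order holds.

How often such an estimate holds was counted on some computed cases of the class; for further cases it may hold less often.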